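Let us start with what the drawings give us. The ylide `C/[N+:6]([CH2-:7])=[CH:1]/C#N` is common to both reactions: a cyano group sits on C1, a methyl group on N6, and C7 is a bare methylene end carrying the formal negative charge. The alkene is what varies. In the nitro member it is `O=[N+]([O-])[CH:8]=[CH2:5]`, in the methyl member `C[CH:8]=[CH2:5]`. The varied group stands on C8, an atom that takes a new bond itself, and C5 next to it is an unsubstituted methylene end. C1-C5 forms and C7-C8 forms, and a five-membered ring containing nitrogen results, `CN1C[C@H]([N+](=O)[O-])C[C@@H]1C#N` or `C[C@@H]1C[C@H](C#N)N(C)C1`.

What would one say with only these drawings in hand? The forecaster reasoned that the filled orbital of the ylide would interact chiefly with the empty orbital of the alkene. It reasoned that a nitro group should pull that empty orbital down and shrink the frontier gap, whichever ends pair up. The methyl group was expected to offer no electronic help. The forecaster expected the nitro member to have the lower barrier, and it guessed a large gap between the two.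

Before any energy goes on the board, our convention: what follows is electronic energy at ωB97M-V/def2-TZVP on geometries from B3LYP-D3(BJ)/def2-SVP in the gas phase wherever nothing else is named, with each barrier counted from the separated molecules. On the ordering of the pair, the blind forecast that the nitro member would have the lower barrier holds: the barrier in electronic energy above the separated molecules at ωB97M-V/def2-TZVP//B3LYP-D3(BJ)/def2-SVP in the gas phase for the nitro member, -2.3 kcal/mol, is lower than that for the methyl member, 3.5 kcal/mol. The blind forecast of 10.0 kcal/mol for the gap by which the nitro member would lie below the other, both barriers taken in electronic energy above the separated molecules at ωB97M-V/def2-TZVP//B3LYP-D3(BJ)/def2-SVP in the gas phase, came out 4.2 kcal/mol too large. Written as one difference on the board, the barrier in electronic energy above the separated molecules at ωB97M-V/def2-TZVP//B3LYP-D3(BJ)/def2-SVP in the gas phase of the nitro member lies 5.8 kcal/mol below that of the methyl member.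

Now we look at the two saddle points, both exo. A word on terms: by bond order is meant the Wiberg bond order in the IAO basis, by charge the IAO charge, at B3LYP-D3(BJ)/def2-SVP. Where on the path do the saddle points lie? The optimised structures tell us that the transition state is early in both members. Set side by side, the mean share of their change in bond order that the two forming bonds have made at the transition state of the methyl member, 28%, is larger than that at the transition state of the nitro member, 21%. Next comes how evenly C1-C5 and C7-C8 change, where the synchronicity at the transition state of the methyl member, 0.90, is larger than that at the transition state of the nitro member, 0.83.

Then the charges on the reacting carbons. For three of them, the two members are about the same in the charge on C1, the charge on C7 and the charge on C8, all at the transition state. C5, the neighbour of the varied position, is the one left, and there the charge on C5 at the transition state of the methyl member, -0.30 e, is more negative than that at the transition state of the nitro member, -0.27 e.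

Where does each step end? In the calculation, the reaction energy in electronic energy between the separate, relaxed molecules of the two sides at ωB97M-V/def2-TZVP//B3LYP-D3(BJ)/def2-SVP in the gas phase for the methyl member, -63.2 kcal/mol, is higher than that for the nitro member, -65.1 kcal/mol.

We close with the energies of the geometry's own method, where the barrier in electronic energy above the separated molecules at B3LYP-D3(BJ)/def2-SVP in the gas phase for the nitro member, -5.8 kcal/mol, is lower than that for the methyl member, 0.6 kcal/mol.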